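`[CH2:9]=[O+:5][O-:6].N#Cc1ccc([CH:1]=[CH2:2])cc1>>N#Cc1ccc([CH:1]2[CH2:9][O:5][O:6][CH2:2]2)cc1`

`[CH2:9]=[O+:5][O-:6].CC(=O)N(C)[CH:1]=[CH2:2]>>CC(=O)N(C)[CH:1]1[CH2:9][O:5][O:6][CH2:2]1`

Taken from left to right as drawn, each of the two reactions is a 1,3-dipolar cycloaddition of a carbonyl oxide to an alkene.

On the left-hand side, the 4-cyanophenyl member and the acetyl(methyl)amino member hold the same carbonyl oxide, a chain of C9, O5 and O6 with a double bond between C9 and O5, a positive formal charge on O5 and a negative formal charge on O6. Beside it stands a separate alkene with a double bond between C1 and C2, where C2 is a methylene end and C1 bears one hydrogen and the group that varies. Each right-hand side is one molecule, with a five-membered ring of three carbon atoms and two oxygen atoms. Two bonds form in both reactions, C9-C1 and O6-C2. C9-O5 drops to a single bond, C1-C2 drops to a single bond, and the two formal charges are gone. The changed group stands on C1, an atom whose bonds change. In the 4-cyanophenyl member, C1 is bonded to a carbon atom of a benzene ring, and the cyano group stands further off, at the para position of that ring. In the acetyl(methyl)amino member, C1 is bonded to a nitrogen atom bearing a methyl group and an acetyl group. On each right-hand side, the group stands on the ring atom C1, which is bonded to C9 and C2.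

Reaction energies are ranked with their signs, the more negative being the lower, and not ranked at 1.0 kcal/mol or less apart; right-hand side less left-hand side, taken between the separate, relaxed molecules of the two sides: that is either member's reaction energy; the four reaction energies are computed at B3LYP-D3(BJ)/def2-SVP for the gas phase; the structures of reactants and products were optimised once, at B3LYP-D3(BJ)/def2-SVP, and their harmonic frequencies come from that level too; in the free energies the temperature is 298.15 K and each molecule is an ideal gas at 1 atm; where two molecules become one, the free motion of two is traded for vibration in one, and the entropy so lost puts the reaction energy in free energy above the electronic one.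

In electronic energy the 4-cyanophenyl member shows a reaction energy of -64.3 kcal/mol, the acetyl(methyl)amino member one of -61.6 kcal/mol, so that the 4-cyanophenyl member lies 2.7 kcal/mol lower.

The 4-cyanophenyl member has a reaction energy of -46.1 kcal/mol in free energy, the acetyl(methyl)amino member one of -44.3 kcal/mol; the difference comes to 1.8 kcal/mol, and the lower value belongs to the 4-cyanophenyl member.

The difference, the acetyl(methyl)amino member's reaction energy less the 4-cyanophenyl member's, is itself a reaction energy: that of a formal exchange, the acetyl(methyl)amino member's reaction run forwards and the 4-cyanophenyl member's run backwards.

The step from electronic energy to free energy changes the reaction energy of the 4-cyanophenyl member by +18.2 kcal/mol and that of the acetyl(methyl)amino member by +17.3 kcal/mol; with its sign, the difference is +2.7 kcal/mol before and +1.8 kcal/mol after the change, 0.9 kcal/mol apart.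

In this class, where 196 pairs of 175 reactions are counted, by size, reaction energies shift by 17.9 kcal/mol in the median and differences change by 0.4 kcal/mol; eight in ten differences change by no more than 0.8 kcal/mol; of 136 pairs with a lower member in electronic energy, that member is still the lower in free energy in 121, the other one in none, and the call is too close in 15; this pair is one of the pairs counted for the class.

For one more pair from the class, the difference in electronic energy serves as the estimate in free energy, to within 0.8 kcal/mol eight times out of ten; the ranking is kept in 121 of 136 ranked pairs; single reaction energies are shifted at least twice as much, 17.9 kcal/mol against 0.4 kcal/mol in the median; the 0.8 kcal/mol reflects how the differences scatter, not how accurate the harmonic treatment is.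

Carried over unchanged, this pair's difference would be off by 0.9 kcal/mol, outside the 0.8 kcal/mol allowed; the ranking is the same both times: the 4-cyanophenyl member lies lower in electronic energy and in free energy.

How often such an estimate holds was counted on some computed cases of the class; for further cases it may hold less often.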